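Question: how high is the barrier, and what does the transition state look like, when `N[C@@H](CO)C1OO1` rearranges to `N[C@@H]1OO[C@H]1CO`?

The forecaster pictured, on first seeing the structures, a double migration in one event. It reasoned that the hydroxymethyl carbon would walk one way across the axis between the two carbons while the ring oxygen would walk the other way. The drawn structures show what has to happen. In the labelled reaction `N[C@@H:7]([CH2:9]O)[CH:8]1O[O:6]1>>N[C@@H:7]1[O:6]O[C@H:8]1[CH2:9]O`, the reactant carries a ring of three atoms made of C8 and two oxygens, and C7 bears the amino group and the hydroxymethyl carbon C9. In the product C7 has entered the ring, which now counts four atoms, and C9 stands on C8. Two bonds form, C8-C9 and C7-O6. Two bonds break, C7-C9 and C8-O6.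

The forecaster argued that such a double shift should be costly, since both migrating groups would have to bridge at once. It thought that the amino group could give only slight help to C7, and that the hydroxyl group should be too remote to count. The forecaster judged that the opening of the small ring would give only a small driving force, because the product would still be a small cyclic peroxide with its oxygen-oxygen bond intact. A high barrier was expected on these arguments. For the geometry, the forecaster pictured the oxygen bridging both carbons almost symmetrically, with the breaking bond expected to be somewhat shorter than the forming one. The forecaster reasoned that bond making and bond breaking would balance, and that with a small overall energy change the saddle point should sit midway along the path.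

Now the optimised saddle point, where the reacting atoms form a ring of four atoms. The oxygen is taken up at its old partner: the geometry has C8-O6 measuring 1.39 Å at the reactant end of the path and C8-O6 measuring 1.93 Å at the transition state. On this distance, the forecast of 1.85 Å for C8-O6 came out 0.08 Å too short, which counts as a hit. Toward its new partner, the same structure has C7-O6 measuring 2.70 Å, against C7-O6 measuring 1.48 Å at the product end of the path. The blind forecast of 1.98 Å for C7-O6 at the transition state came out 0.72 Å too short. The migrating carbon is found with C7-C9 measuring 2.19 Å and C8-C9 measuring 1.98 Å.

Distances alone leave open how far each bond has changed. For what comes next, the charges are IAO charges and the bond orders are of Wiberg's kind, in the IAO basis, at B3LYP-D3(BJ)/def2-SVP. Among the breaking bonds, C8-O6 has covered 75% of the way to its product bond order at the transition state, and C7-C9 has covered 71% of the way to its product bond order. Among the forming bonds, C8-C9 has covered 43% of the way to its product bond order, while C7-O6 has covered 4% of the way to its product bond order. Bond breaking thus runs ahead of bond making at the transition state, against the forecaster's guess that the two would balance. The oxygen in transit carries a charge of -0.21 e on O6 at the reactant end of the path and a charge of -0.51 e on O6 at the transition state. As for the sequence, along the path C7-O6 lags behind C8-O6, and the path has a single stage. The spread among the four bonds is expressed by a synchronicity of 0.66 at the transition state. Over all of them, on average the four forming and breaking bonds stand at 48% of their change in bond order at the transition state. Regarding the place of the saddle point on the path, the blind forecast that the transition state would be central holds: the saddle point is central.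

The energies remain, and their convention comes ahead of them: unless something else is named, an energy here is an electronic energy at M06-2X/def2-TZVP on geometries from B3LYP-D3(BJ)/def2-SVP in the gas phase, and a barrier is counted from the minimum at the reactant end of the path. The two ends of the path are separated by a reaction energy of -4.7 kcal/mol in electronic energy between the minima at the two ends of the path at M06-2X/def2-TZVP//B3LYP-D3(BJ)/def2-SVP in the gas phase. The climb was evaluated with three functionals: on the geometries optimised at B3LYP-D3(BJ)/def2-SVP, the saddle point's and those of the minima on both sides, the barrier in electronic energy above the minimum at the reactant end of the path in the gas phase comes to 65.0 kcal/mol at B3LYP-D3(BJ)/def2-SVP, 68.4 kcal/mol at ωB97M-V/def2-TZVP and 69.7 kcal/mol at M06-2X/def2-TZVP. For the height of that climb, the blind forecast of 48.0 kcal/mol for the barrier in electronic energy above the minimum at the reactant end of the path at M06-2X/def2-TZVP//B3LYP-D3(BJ)/def2-SVP in the gas phase came out 21.7 kcal/mol too low.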